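Let me read the drawing. In `C[Si:6](C)(C)[C:2](=[O:5])c1c(F)c(F)c(F)c(F)c1F` and `COc1ccc([C:2](=[O:5])[Si:6](C)(C)C)cc1` the carbon C2 is doubly bonded to O5. It also carries a trimethylsilyl group through Si6, and an aryl ring. The step is `C[Si:6](C)(C)[C:2](c1c(F)c(F)c(F)c(F)c1F)=[O:5]>>C[Si:6](C)(C)[O:5][C:2]c1c(F)c(F)c(F)c(F)c1F`. Si6 moves from carbon to oxygen. Si6-O5 forms. Si6-C2 breaks. C2-O5 drops to a single bond, and C2 ends with two bonds as drawn.

What differs between the two? One group: the ring on C2. In one member it is pentafluorophenyl, with five fluorines on the ring. In the other it is 4-methoxyphenyl, with one methoxy group opposite the point of attachment. I place the change directly on a reacting atom: C2 loses its bond to Si6.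

Before any number, I set out what a forecaster made of these structures. The forecaster reasoned that the electron pair of Si6-C2 would stay largely on C2 as that bond lengthened. The forecaster pictured carbanion-like character on C2 at the transition state. The forecaster argued that the pentafluorophenyl ring would stabilize this charge and lower the barrier. The 4-methoxyphenyl ring would do the opposite, with a push-pull stabilization of the ketone to surrender. The forecaster concluded that the pentafluorophenyl member would have the clearly lower barrier, and it guessed a figure for the gap between them.

Unless something else is named, an energy here is an electronic energy at ωB97M-V/def2-TZVP on geometries from B3LYP-D3(BJ)/def2-SVP in the gas phase, and a barrier is counted from the reactant at its lowest located minimum.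

On the order of the two barriers, the blind forecast that the pentafluorophenyl member would have the lower barrier does not hold: the barrier in electronic energy above the reactant at its lowest located minimum at ωB97M-V/def2-TZVP//B3LYP-D3(BJ)/def2-SVP in the gas phase for the pentafluorophenyl member, 29.9 kcal/mol, is higher than that for the 4-methoxyphenyl member, 27.4 kcal/mol. The blind forecast of 5.0 kcal/mol for the gap by which the pentafluorophenyl member would lie below the other, both barriers taken in electronic energy above the reactant at its lowest located minimum at ωB97M-V/def2-TZVP//B3LYP-D3(BJ)/def2-SVP in the gas phase, came out 7.5 kcal/mol too large. Put as one difference, the barrier in electronic energy above the reactant at its lowest located minimum at ωB97M-V/def2-TZVP//B3LYP-D3(BJ)/def2-SVP in the gas phase of the pentafluorophenyl member lies 2.5 kcal/mol above that of the 4-methoxyphenyl member.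

Now the transition states. The bond orders are of Wiberg's kind, in the IAO basis, at B3LYP-D3(BJ)/def2-SVP. I start at the carbon that bears the ring, with Si6-C2, and then take Si6-O5. The two members are about the same in the Si6-O5 distance, the Si6-C2 distance, the mean share of their change in bond order that the two forming and breaking bonds have made and the synchronicity, all at the transition state.

Within the 4-methoxyphenyl member I can rank the two bonds: at the transition state of the 4-methoxyphenyl member, Si6-O5 is further along than Si6-C2. And where on the path does the saddle point sit? The transition state is central in both members.

Where does the step end? The reaction energy in electronic energy between the separate, relaxed molecules of the two sides at ωB97M-V/def2-TZVP//B3LYP-D3(BJ)/def2-SVP in the gas phase for the 4-methoxyphenyl member, 21.1 kcal/mol, is lower than that for the pentafluorophenyl member, 22.2 kcal/mol.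

One more pair of barriers remains for me to look at. The barrier in electronic energy above the reactant at its lowest located minimum at B3LYP-D3(BJ)/def2-SVP in the gas phase for the pentafluorophenyl member, 36.4 kcal/mol, is higher than that for the 4-methoxyphenyl member, 34.1 kcal/mol.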